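`C[C@@H]1[C@@H](CO)[C@H:7]2[C:6](=O)[O:4][C@@H:8]1[CH:2]=[CH:5]2>>O=[C:6]=[O:4].C[C@@H]1[C@@H](CO)[CH:7]=[CH:5][CH:2]=[CH:8]1`

`CC[C@H]1[C@H](C)[C@@H:8]2[CH:2]=[CH:5][C@H:7]1[C:6](=O)[O:4]2>>O=[C:6]=[O:4].CC[C@H]1[C@H](C)[CH:8]=[CH:2][CH:5]=[CH:7]1`

Each of the two reactions drawn here, read from left to right, is a retro-Diels-Alder loss of carbon dioxide from the bicyclic adduct of a 2-pyrone and an alkene.

The hydroxymethyl member and the ethyl member share one core: a bicyclic lactone with C7 and C8 as its bridgeheads. Three bridges join these two atoms. The lactone bridge runs from C7 through the carbonyl carbon C6 and the ring oxygen O4 to C8. The alkene bridge runs from C7 through C5 and C2 to C8. The third bridge is a pair of saturated carbons, each with one hydrogen and one substituent.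

In both reactions C7-C6 and C8-O4 break, and no new bond joins atoms that were apart. O4-C6 rises to a double bond. In the remaining ring, C7-C5 and C2-C8 each rise to a double bond, and C5-C2 drops to a single bond.

The saturated carbon bonded to C8 carries a methyl group in both members. The saturated carbon bonded to C7 carries the group that changes: hydroxymethyl in one member, ethyl in the other. The two side chains differ at their far end, a hydroxyl group in place of a methyl group. This group stands on a carbon next to C7, one end of a breaking bond.

The products are carbon dioxide, which holds C6 and O4, and a cyclohexadiene bearing both substituents on its two saturated carbons.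

Both kinds of energy are computed on one set of geometries, optimised at B3LYP-D3(BJ)/def2-SVP, with the harmonic frequencies from there; at 1.0 kcal/mol or less a gap counts as too close to call; both members' barriers are counted from the reactant at its lowest located minimum; the numbers compared are barriers at B3LYP-D3(BJ)/def2-SVP in the gas phase; 298.15 K and 1 atm, ideal gas, are the conditions of the free energies.

In electronic energy, the hydroxymethyl member has a barrier of 31.1 kcal/mol and the ethyl member one of 32.2 kcal/mol: the hydroxymethyl member has the lower barrier, by 1.1 kcal/mol.

The barriers in free energy are 28.5 kcal/mol for the hydroxymethyl member and 29.4 kcal/mol for the ethyl member, a gap of 0.9 kcal/mol: too close to call.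

Between electronic energy and free energy the two barriers move by -2.6 kcal/mol (the hydroxymethyl member) and -2.8 kcal/mol (the ethyl member); the ethyl member's barrier less the hydroxymethyl member's makes a gap of +1.1 kcal/mol before the change and of +0.9 kcal/mol after, a move of 0.2 kcal/mol.

Among 115 counted pairs that 117 reactions of the class form, barriers move by 3.1 kcal/mol in the median, gaps by 0.2 kcal/mol, each taken without its sign; in eight of ten pairs the gap moves by 0.3 kcal/mol at most; the order that is called in electronic energy, in 26 pairs, stands in free energy in 21, is turned round in none and is too close to call in 5; this pair is among those counted.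

Should a further pair of this class come up, take the gap in electronic energy as the estimate of the gap in free energy, usually to within 0.3 kcal/mol; against a gap's 0.2 kcal/mol, a barrier's own median move is 3.1 kcal/mol: twice as much or more; these numbers leave aside how near the harmonic treatment comes to the truth.

This pair's own move of the gap, 0.2 kcal/mol, lies within the 0.3 kcal/mol that covers eight cases of ten; and the order that is called in electronic energy cannot be called in free energy.

How often such an estimate holds was counted on some computed cases of the class; for further cases it may hold less often.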